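What sits on the reacting atoms? The step as drawn is `C[N:3]=[N+:6]=[N-:1].C/[CH:9]=[CH:7]/[N+](=O)[O-]>>C[N:3]1[N:6]=[N:1][C@@H:7]([N+](=O)[O-])[C@@H:9]1C`. N3 of the azide carries a methyl group, and N1 at the other end carries no group at all. C7 of the alkene bears the nitro group, and its neighbour C9 bears a methyl group.

As drawn, from left to right, this step is a 1,3-dipolar cycloaddition of an azide to an alkene.

Which bonds change? N3-C9 and N1-C7 are the two new bonds, so a ring of five atoms closes through N6. C9-C7 drops to a single bond, and N3-N6 drops to a single bond as well.

How high should the barrier be, and how much should the step release? The forecaster reasoned that the nitro group on C7 would make the alkene strongly electron-poor. It reasoned that this would lower the barrier noticeably. The methyl group on C9 was expected to dampen that electron deficiency and push the barrier up a bit. Lost conjugation between the nitro group and the double bond should add a further cost. For the reaction energy, the forecaster argued that turning two pi bonds into two sigma bonds would be strongly exothermic. Giving up the stabilisation of the azide and the conjugation of the nitro group should take back part of that.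

What does the calculation find for the barrier? Unless something else is named, barriers are counted from the separated molecules and given in electronic energy, in the gas phase, at ωB97M-V/def2-TZVP//B3LYP-D3(BJ)/def2-SVP. The saddle point comes out with a barrier of 15.2 kcal/mol above the separated molecules, in electronic energy at ωB97M-V/def2-TZVP//B3LYP-D3(BJ)/def2-SVP in the gas phase. The blind forecast of 16.0 kcal/mol for the barrier in electronic energy above the separated molecules at ωB97M-V/def2-TZVP//B3LYP-D3(BJ)/def2-SVP in the gas phase came out 0.8 kcal/mol too high, which counts as a hit.

Does that height depend on the method? One set of structures, the saddle point and the minima on both sides as optimised at B3LYP-D3(BJ)/def2-SVP, gives a barrier in electronic energy above the separated molecules in the gas phase of 10.4 kcal/mol at B3LYP-D3(BJ)/def2-SVP, 14.5 kcal/mol at B3LYP-D3(BJ)/def2-TZVP, 12.2 kcal/mol at M06-2X/6-31G(d), 13.6 kcal/mol at ωB97X-D/def2-SVP and 15.2 kcal/mol at ωB97M-V/def2-TZVP. Starting from the geometry's own level, going from B3LYP-D3(BJ)/def2-SVP to B3LYP-D3(BJ)/def2-TZVP//B3LYP-D3(BJ)/def2-SVP, in electronic energy in the gas phase, raises the barrier, counted from the separated molecules, by 4.1 kcal/mol. In a second comparison, going from B3LYP-D3(BJ)/def2-SVP to M06-2X/6-31G(d)//B3LYP-D3(BJ)/def2-SVP, in electronic energy in the gas phase, raises the barrier, counted from the separated molecules, by 1.8 kcal/mol. In a third, going from B3LYP-D3(BJ)/def2-SVP to ωB97X-D/def2-SVP//B3LYP-D3(BJ)/def2-SVP, in electronic energy in the gas phase, raises the barrier, counted from the separated molecules, by 3.2 kcal/mol.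

What does a continuum medium do to the barrier? One solvent first, in its two models: going from the gas phase to a conductor-like polarizable continuum model of acetonitrile at B3LYP-D3(BJ)/def2-SVP, in electronic energy, moves the barrier, counted from the separated molecules, by 1.0 kcal/mol: the two values count as about the same, and going from the gas phase to the SMD (solvation model based on density) continuum model of acetonitrile at B3LYP-D3(BJ)/def2-SVP, in electronic energy, moves the barrier, counted from the separated molecules, by 0.1 kcal/mol: the two values count as about the same. The other solvent, in the same two models: going from the gas phase to a conductor-like polarizable continuum model of toluene at B3LYP-D3(BJ)/def2-SVP, in electronic energy, moves the barrier, counted from the separated molecules, by 0.6 kcal/mol: the two values count as about the same, and going from the gas phase to the SMD (solvation model based on density) continuum model of toluene at B3LYP-D3(BJ)/def2-SVP, in electronic energy, moves the barrier, counted from the separated molecules, by 0.3 kcal/mol: the two values count as about the same.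

Where does the step lead? The path closes with a -23.9 kcal/mol reaction energy between the minima at the two ends of the path, in electronic energy at ωB97M-V/def2-TZVP//B3LYP-D3(BJ)/def2-SVP in the gas phase. The geometry's own level gives a -19.0 kcal/mol reaction energy between the minima at the two ends of the path, in electronic energy at B3LYP-D3(BJ)/def2-SVP in the gas phase. The calculation also finds a -29.2 kcal/mol reaction energy between the separate, relaxed molecules of the two sides, in electronic energy at ωB97M-V/def2-TZVP//B3LYP-D3(BJ)/def2-SVP in the gas phase. The blind forecast of -24.0 kcal/mol for the reaction energy in electronic energy between the separate, relaxed molecules of the two sides at ωB97M-V/def2-TZVP//B3LYP-D3(BJ)/def2-SVP in the gas phase came out 5.2 kcal/mol too high.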